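What sits at and next to the reacting atoms of `C[C:11]1=[CH:5][CH2:6][C:4](c2ccoc2)=[CH:7][CH2:9]1`? You find two methylene carbons, C6 and C9, opposite each other in a six-membered ring. Each carries two hydrogens, and the ones that leave are H6 on C6 and H9 on C9. Beside C6 stands C4, which bears a furan ring, joined through a carbon one atom away from the furan oxygen. Beside C9 stands C11, which bears a methyl group. C4 is double-bonded to C7, and C11 to C5. The whole step as drawn is `C[C:11]1=[CH:5][CH2:6][C:4](c2ccoc2)=[CH:7][CH2:9]1>>C[c:11]1[cH:5][cH:6][c:4](-c2ccoc2)[cH:7][cH:9]1.[H][H]`. As drawn, from left to right, this step is a loss of dihydrogen from a cyclohexa-1,4-diene to an arene. Which bonds change? C6-H6 and C9-H9 break, and H6-H9 forms: dihydrogen, `[H][H]`, is the second product. And what is new in `C[c:11]1[cH:5][cH:6][c:4](-c2ccoc2)[cH:7][cH:9]1`, the other product? You now have a benzene ring, in which C6 and C9 bear one hydrogen each, and C6-C5, C6-C4, C11-C9 and C9-C7 gain double-bond character. Barriers from the reactant at its lowest located minimum, in electronic energy, in the gas phase, on geometries optimised at B3LYP-D3(BJ)/def2-SVP. This step's barrier reads 47.4 kcal/mol at B3LYP-D3(BJ)/def2-SVP and 51.2 kcal/mol at ωB97M-V/def2-TZVP, a move by +3.8 kcal/mol. Of its class 117 steps are computed alike: for them that move has a median of +3.7 kcal/mol, and eight of ten lie between +3.2 kcal/mol and +4.0 kcal/mol: this step lies inside that span. For a next step of this class computed alike, add the class's median to its barrier at B3LYP-D3(BJ)/def2-SVP and allow 0.5 kcal/mol either way for the barrier at ωB97M-V/def2-TZVP: in the class itself that held for eight of ten or more of the steps. Taken as it is, this step's barrier at B3LYP-D3(BJ)/def2-SVP misses the one at ωB97M-V/def2-TZVP by 3.8 kcal/mol; once the median is added the distance is 0.1 kcal/mol (the sum: 51.1 kcal/mol): within the allowance. This step is itself among the 117 steps counted.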